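On seeing the two structures, the forecaster thought of a single bond being added across a double bond through a small ring. The starting materials are `N[O:6][CH:1]=O` and `C/[CH:5]=[CH:8]\C`, and the product is `C[CH:5]([CH:1]=O)[CH:8](C)[O:6]N`. Read as drawn, the formyl carbon C1 is bonded to the oxygen O6, which in turn bears the amino group. C5 and C8 are the two alkene carbons, each with a methyl group. On the way to the product C5-C1 forms, C8-O6 forms and C1-O6 breaks, while the formyl group stays as drawn. For the naming that comes next, partner A is `N[O:6][CH:1]=O`, which bears C1 and O6, and partner B is `C/[CH:5]=[CH:8]\C`, which bears C5 and C8.

The forecaster reasoned that the four reacting atoms would have to trade bonds within a tight ring. It argued that the orbital overlap in such a ring would be poor, so the climb should be very demanding. The forecaster judged that the methyl groups and the amino group would change this only slightly. It also pictured a polarised saddle point with separated charge on C1 and O6, and it reasoned that a medium free of solvent would stabilise such charge poorly. On the geometry, the forecaster expected the old link between C1 and O6 to be stretched a good deal from its ester-like starting value. The new carbon-carbon contact was expected to be still long at that stage. The forecaster concluded that bond making and bond breaking would be roughly in balance, so that the saddle point should lie in the middle of the path.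

Now to the calculation, geometry before energy. In the calculation the reacting atoms C1, O6, C8 and C5 close a ring of four atoms at the saddle point, and the path runs in one stage. The optimised saddle point has C5-C1 measuring 1.84 Å at the transition state, against C5-C1 measuring 1.52 Å at the product end of the path. For this new carbon-carbon contact, the blind forecast of 2.05 Å for C5-C1 at the transition state came out 0.21 Å too long. The bond that has to go starts with C1-O6 measuring 1.34 Å at the reactant end of the path, and the saddle point shows C1-O6 measuring 1.59 Å at the transition state. The forecast of 1.95 Å for C1-O6 came out 0.36 Å too long. The second new contact, from the other alkene carbon to the oxygen, can be set beside it: C8-O6 at the transition state, 2.05 Å, is longer than C1-O6, 1.59 Å.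

Lengths are one way to look at the ring, and the sharing of electrons is another. A word on terms: by bond order is meant the Wiberg bond order in the IAO basis, by charge the IAO charge, at B3LYP-D3(BJ)/def2-SVP. Counted that way, C5-C1 stands at 56% of its change in bond order at the transition state, and C8-O6 stands at 29% of its change in bond order. For the bond being given up, C1-O6 stands at 42% of its change in bond order. The alkene link itself is found with a bond order of 1.27 for C8-C5. Over the whole ring, the three forming and breaking bonds have made 42% of their change in bond order on average. On where the saddle point lies along the path, the blind forecast that the transition state would be central holds: this is a central transition state.

Electrons also move between the two molecules: partner B has given up 0.28 e of charge at the transition state. The frontier orbitals of the separate molecules can be read alongside this, where the gap from the HOMO of partner A to the LUMO of partner B at B3LYP-D3(BJ)/def2-SVP, 8.1 eV, is larger than the gap from the HOMO of partner B to the LUMO of partner A at B3LYP-D3(BJ)/def2-SVP, 6.4 eV.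

What remains is the height of the climb. As a convention, energies are given in electronic energy at M06-2X/def2-TZVP//B3LYP-D3(BJ)/def2-SVP in the gas phase, unless something else is named, and a barrier is counted from the separated molecules. The computed result is a barrier of 51.1 kcal/mol in electronic energy above the separated molecules at M06-2X/def2-TZVP//B3LYP-D3(BJ)/def2-SVP in the gas phase. Against that number, the blind forecast of 58.0 kcal/mol for the barrier in electronic energy above the separated molecules at M06-2X/def2-TZVP//B3LYP-D3(BJ)/def2-SVP in the gas phase came out 6.9 kcal/mol too high.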